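In `[CH3:1][OH:3]`, C1 carries three hydrogens, H1 among them, and the hydroxyl oxygen O3, which carries H3. In `C[C@@H](Cl)[CH:4]=[O:8]`, the carbonyl carbon C4 is double-bonded to O8 and stands next to a carbon that bears the chlorine and a methyl group. The reaction as drawn is `[CH3:1][OH:3].C[C@@H](Cl)[CH:4]=[O:8]>>[CH2:1]=[O:3].C[C@@H](Cl)[CH2:4][OH:8]`. The step drawn here, read from left to right, is an uncatalysed transfer of two hydrogens from an alcohol to a carbonyl group.

On the right of the arrow, C1 and O3 are joined by a double bond, C4 carries the former H1 and O8 carries the former H3. The chlorine stays on its carbon. H1-C1 and O3-H3 break, H1-C4 and H3-O8 form, C1-O3 rises to a double bond and C4-O8 drops to a single bond.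

The forecaster reasoned that the carbonyl would lack any acid or metal to polarise it, so the barrier should be demanding. Both hydrogens were expected to cross through a single saddle point in one smooth stage. The forecaster reasoned that the shift of H3 between the two oxygens would be short and easy, so H3-O8 should change before H1-C4. The forecaster argued that this shift would polarise the carbonyl and prime C4 to accept H1. The carbon-to-carbon transfer of H1 was expected to be the heavy part. The forecaster judged that the step would be mildly uphill with the new bonds well formed at the saddle, so the transition state should be central.

Now the path itself, from the reactant end. The level is B3LYP-D3(BJ)/def2-SVP in the gas phase and the energies are given in electronic energy, unless something else is named; a barrier is counted from the complex of the two partners. By bond order is meant the Wiberg bond order in the IAO basis.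

Where does the transition state lie? The transition state lies at 48% of the stretch of the path in which the bonds change. The atoms to watch are H1 and H3: 48% into the stretch of the path in which the bonds change, the electronic energy at B3LYP-D3(BJ)/def2-SVP in the gas phase stands at 31.0 kcal/mol above the complex of the two partners; H1-C4 is 1.33 Å long (bond order 0.47), H3-O8 is 1.20 Å long (0.43), H1-C1 is 1.34 Å long (0.46), O3-H3 is 1.18 Å long (0.44). As to where the saddle point sits, the blind forecast that the transition state would be central holds: judged by how far the bond changes have come at the transition state, 49% on average (under 40% early, over 60% late), the transition state is central; the per cent of the stretch says where it lies on the way, which is another measure.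

How high is the climb to that saddle point? The calculation arrives at a barrier in electronic energy above the complex of the two partners at ωB97M-V/def2-TZVP//B3LYP-D3(BJ)/def2-SVP in the gas phase that comes to 35.0 kcal/mol. Beside it stands a barrier in electronic energy above the complex of the two partners at B3LYP-D3(BJ)/def2-SVP in the gas phase that comes to 31.0 kcal/mol. The blind forecast of 38.0 kcal/mol for the barrier in electronic energy above the complex of the two partners at B3LYP-D3(BJ)/def2-SVP in the gas phase was 7.0 kcal/mol too high.

Do the bonds change together or one after the other? Along the path H1-C1 and O3-H3 change together. For the two bonds that form, H1-C4 reaches half of its change at 48% of the stretch of the path in which the bonds change, and H3-O8 reaches half of its change at 48% of that stretch. The blind forecast that H3-O8 would change before H1-C4 along the path stays open: the calculation does not settle it.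

On the other side of the saddle point, H1 and H3 are the atoms to look at again: 95% into the stretch of the path in which the bonds change, the electronic energy at B3LYP-D3(BJ)/def2-SVP in the gas phase stands at 12.4 kcal/mol above the complex of the two partners; H1-C4 is 1.11 Å long (bond order 0.88), H3-O8 is 0.98 Å long (0.78), H1-C1 is 1.92 Å long (0.05), O3-H3 is 1.69 Å long (0.09). The point at 95% of that stretch is not the path's end: its energy stands 8.2 kcal/mol above the minimum at the product end of the path. The whole step carries a reaction energy in electronic energy between the minima at the two ends of the path at B3LYP-D3(BJ)/def2-SVP in the gas phase that comes to 4.2 kcal/mol.

How many stages does the path run in? The blind forecast that the path would run in one stage holds: the path runs in one stage.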